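Which bonds change in the step `O=Cc1cc[c:2]([O:1]/[CH:6]=[N:5]/c2ccccc2)cc1>>O=Cc1cc[c:2]([N:5](c2ccccc2)[CH:6]=[O:1])cc1`, and what sits at the reacting atoms on each side? C2-N5 forms and C2-O1 breaks. The step drawn here, read from left to right, is a Chapman rearrangement. The reactant is an aryl formimidate. In it, O1 has two partners, C2 of a benzene ring and C6. C6 carries one hydrogen and a double bond to N5, and N5 has an unsubstituted phenyl group as its other partner. C2 is a ring carbon with no hydrogen, and a formyl group stands para to it on the same ring. O1 and N5 both stand on C6, so the new partner of C2 is the atom two bonds away from O1. The aryl carbon C2 passes from O1 to N5. C6-N5 drops to a single bond. O1-C6 rises to a double bond. The product is a formamide in which N5 has three carbon partners: C2, C6 and the attachment carbon of the phenyl group. O1 has C6 as its single partner in the product, and these two atoms make up a second formyl group, which stands on N5. Reactant and product are isomers, and neither has a formal charge on any atom. A barrier is counted from the reactant at its lowest located minimum; every barrier here is an electronic energy at B3LYP-D3(BJ)/def2-SVP; no structure was relaxed in a solvent model: each such model acts on the gas-phase geometries as they are. In the gas phase this step's barrier is 41.6 kcal/mol; in a conductor-like polarizable continuum model of toluene it is 39.5 kcal/mol; the shift with the change of medium is -2.1 kcal/mol. Across the 151 steps counted in this class, this change of medium moves the barrier by -1.1 kcal/mol in the median; -1.9 kcal/mol to -0.6 kcal/mol covers eight of ten steps; this step, itself counted, lies below that span. As for a further step of this class, its barrier in the gas phase less 1.1 kcal/mol stands for the one in the conductor-like model of toluene; the margin on that is 0.8 kcal/mol, the farthest that the span runs from its median; the margin speaks of the shift alone and leaves open whether the continuum model is right; the margin of this class is larger than half of its median shift (0.8 kcal/mol against 1.1 kcal/mol): in eight of ten counted steps the barrier shifts the same way, by -1.9 kcal/mol at one end and -0.6 kcal/mol at the other. For the step at hand, 41.6 kcal/mol less 1.1 kcal/mol gives 40.5 kcal/mol, beside 39.5 kcal/mol computed in the conductor-like model of toluene, so that 1.0 kcal/mol lies between the two, outside the margin; the barrier in the gas phase, left as it is, lies 2.1 kcal/mol from the value computed in the conductor-like model of toluene.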